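Let us begin with what sits on the reacting atoms. On the left of the board we have two molecules. In the amine borane `[BH3-:1][NH3+:5]`, boron B1 carries three hydrogens, H1 among them, and nitrogen N5 carries three, H5 among them; B1 and N5 are bonded to each other, with a formal minus charge on B1 and a formal plus charge on N5. In `CC(C)(C)C[CH:3]=[O:6]`, C3 carries one hydrogen and a double bond to O6, and its other neighbour is a methylene group that bears a tert-butyl group.

Now the whole step as drawn: `[BH3-:1][NH3+:5].CC(C)(C)C[CH:3]=[O:6]>>[BH2:1][NH2:5].CC(C)(C)C[CH2:3][OH:6]`. As drawn, from left to right, this step is a transfer of two hydrogens from an amine borane to a carbonyl group.

Reading across the arrow, H5 leaves N5 and ends on O6, while H1 leaves B1 and ends on C3. So H5-O6 and H1-C3 are the new bonds, H5-N5 and B1-H1 break, and C3-O6 drops to a single bond. On the right the formal charges on B1 and N5 are gone, and each of these two atoms carries two hydrogens.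

Three things stay open on the board. How high is the climb? Where along the path does the transition state lie? And do the four bonds to H5 and H1 change together or one after the other?

For the walk along the path we fix our terms. Unless something else is named, an energy here is an electronic energy at B3LYP-D3(BJ)/def2-SVP in the gas phase, and a barrier is counted from the complex of the two partners. Likewise, charges are IAO charges and bond orders are Wiberg bond orders in the IAO basis.

We keep our eyes on H5 and H1 and on the atoms to either side of each. 25% into the stretch of the path in which the bonds change, the electronic energy at B3LYP-D3(BJ)/def2-SVP in the gas phase stands at 10.0 kcal/mol above the complex of the two partners; H5-O6 is 1.55 Å long (bond order 0.15), H1-C3 is 1.70 Å long (0.17), H5-N5 is 1.06 Å long (0.74), B1-H1 is 1.25 Å long (0.78).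

Next we look for the top of the climb. The transition state comes at 41% of the stretch of the path in which the bonds change, and judged by how far the bond changes have come, the transition state is early. There we read the same four bonds again. 41% into the stretch of the path in which the bonds change, the electronic energy at B3LYP-D3(BJ)/def2-SVP in the gas phase stands at 12.3 kcal/mol above the complex of the two partners; H5-O6 is 1.34 Å long (bond order 0.31), H1-C3 is 1.41 Å long (0.41), H5-N5 is 1.16 Å long (0.59), B1-H1 is 1.36 Å long (0.53). For the height of the climb we have a barrier in electronic energy above the complex of the two partners at B3LYP-D3(BJ)/def2-SVP in the gas phase that comes to 12.3 kcal/mol, and right beside it a barrier in electronic energy above the complex of the two partners at ωB97M-V/def2-TZVP//B3LYP-D3(BJ)/def2-SVP in the gas phase that comes to 15.5 kcal/mol.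

How do the four bonds compare at this saddle point? At the transition state, B1-H1 and H1-C3 are about equally far along, and H5-O6 and H5-N5 are about equally far along at the transition state. At the transition state, H5-O6 is less advanced than B1-H1, and at the transition state, H5-N5 is less advanced than B1-H1.

Now the course of each bond along the path. Take the two bonds that share H1. B1-H1 is half changed at 43% of the stretch of the path in which the bonds change, and H1-C3 is half changed at 44% of that stretch. Then take the two that share H5. H5-O6 is half changed at 47% of that stretch, and H5-N5 is half changed at 48% of that stretch. And how many stages does the path have? The path runs in one stage.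

One more stop on the way towards the right-hand side of the board: we look once more at O6 and C3 and at the hydrogen that each has taken up. 77% into the stretch of the path in which the bonds change, the electronic energy at B3LYP-D3(BJ)/def2-SVP in the gas phase stands at 5.4 kcal/mol below the complex of the two partners; H5-O6 is 0.98 Å long (bond order 0.76), H1-C3 is 1.12 Å long (0.84), H5-N5 is 1.72 Å long (0.12), B1-H1 is 1.76 Å long (0.11). At 77% of that stretch the path is not yet at its end: the energy there lies 8.6 kcal/mol above the minimum at the product end of the path. The calculation gives a -14.0 kcal/mol reaction energy in electronic energy between the minima at the two ends of the path at B3LYP-D3(BJ)/def2-SVP in the gas phase.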